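The bonds to be made and broken in `C[CH:1]1[NH:6][CH:3]1[C:9](N)=[O:4]>>C/[CH:1]=[N:6]\[CH:3]=[C:9](\N)[OH:4]` are named by the labels: O4-H6 forms, while N6-H6 and C3-C1 break. In the reactant `C[CH:1]1[NH:6][CH:3]1[C:9](N)=[O:4]`, the atoms C1, N6 and C3 make up a three-membered ring. C1 carries a methyl group, C3 carries the amide carbon C9, and H6 is bonded to N6. When C3-C1 breaks, the ring opens and N6 remains joined to both C1 and C3. H6 passes from N6 to the carbonyl oxygen O4. C1-N6 rises to a double bond, C9-C3 rises to a double bond, and C9-O4 drops to a single bond. The product `C/[CH:1]=[N:6]\[CH:3]=[C:9](\N)[OH:4]` therefore carries a hydroxyl group and an amino group on C9. All these changes belong to the same step, and at its saddle point the reacting atoms form a ring of six atoms.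

The saddle point and the minima on both sides were optimised at B3LYP-D3(BJ)/def2-SVP in the gas phase, and every other level named here is a single point on those geometries. A barrier for this step is always a barrier at some level, and the same goes for its reaction energy. How high does the saddle point stand above the reactant? How far does that number differ from level to level? And how does the product minimum stand against the reactant minimum?

Throughout this account, energies are given in electronic energy at B3LYP-D3(BJ)/def2-SVP in the gas phase, unless something else is named, and a barrier is counted from the minimum at the reactant end of the path. For the optimised structures themselves, the calculation gives a barrier in electronic energy above the minimum at the reactant end of the path at B3LYP-D3(BJ)/def2-SVP in the gas phase that comes to 62.3 kcal/mol. One single point on these geometries yields a barrier in electronic energy above the minimum at the reactant end of the path at B3LYP/def2-SVP//B3LYP-D3(BJ)/def2-SVP in the gas phase that comes to 62.1 kcal/mol. A second arrives at a barrier in electronic energy above the minimum at the reactant end of the path at M06-2X/def2-TZVP//B3LYP-D3(BJ)/def2-SVP in the gas phase that comes to 65.7 kcal/mol. A third yields a barrier in electronic energy above the minimum at the reactant end of the path at ωB97M-V/def2-TZVP//B3LYP-D3(BJ)/def2-SVP in the gas phase that comes to 65.1 kcal/mol.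

Now the two ends of the path, the opened product against the three-membered ring. The optimised minima have a reaction energy in electronic energy between the minima at the two ends of the path at B3LYP-D3(BJ)/def2-SVP in the gas phase that comes to 15.1 kcal/mol. The single points, taken in the same order, begin with a reaction energy in electronic energy between the minima at the two ends of the path at B3LYP/def2-SVP//B3LYP-D3(BJ)/def2-SVP in the gas phase that comes to 15.6 kcal/mol. Next comes a reaction energy in electronic energy between the minima at the two ends of the path at M06-2X/def2-TZVP//B3LYP-D3(BJ)/def2-SVP in the gas phase that comes to 17.5 kcal/mol. The series closes with a reaction energy in electronic energy between the minima at the two ends of the path at ωB97M-V/def2-TZVP//B3LYP-D3(BJ)/def2-SVP in the gas phase that comes to 18.5 kcal/mol.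

What remains is the distance of each single point from the level of the geometry, again for the barrier and again in the same order. Set against B3LYP-D3(BJ)/def2-SVP, B3LYP/def2-SVP//B3LYP-D3(BJ)/def2-SVP moves the barrier, counted from the minimum at the reactant end of the path, by 0.2 kcal/mol, which counts as about the same, both in electronic energy in the gas phase. Set against B3LYP-D3(BJ)/def2-SVP, M06-2X/def2-TZVP//B3LYP-D3(BJ)/def2-SVP raises the barrier, counted from the minimum at the reactant end of the path, by 3.4 kcal/mol, both in electronic energy in the gas phase. Set against B3LYP-D3(BJ)/def2-SVP, ωB97M-V/def2-TZVP//B3LYP-D3(BJ)/def2-SVP raises the barrier, counted from the minimum at the reactant end of the path, by 2.8 kcal/mol, both in electronic energy in the gas phase.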